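The question is how high the barrier lies when these two ketenes close a four-membered ring, and what the transition state looks like. The forecaster could see the structures and the bonds that change, and it could see no number of the calculation.

The step drawn here, read from left to right, is a [2+2] cycloaddition of two ketenes to a 4-alkylidene beta-lactone (the diketene type). Partner A is `[CH2:1]=[C:8]=O`, which bears C1 and C8, and partner B is `[O:3]=[C:4]=CCl`, which bears O3 and C4. Partner A offers its carbon-carbon double bond, made up of C1 and C8. Partner B offers its carbon-oxygen double bond, made up of C4 and O3, and it carries chlorine on the carbon next to C4. Two bonds form, C1-C4 and C8-O3. C1-C8 drops to a single bond, and C4-O3 drops to a single bond. The drawn product has a four-membered ring with a chlorine-bearing alkylidene group outside it.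

The forecaster reasoned that the terminal methylene carbon C1 was the nucleophilic end of partner A. It reasoned that the central carbon C4 was the electrophilic site of partner B. C1-C4 should therefore lead the way, and C8-O3 should form only after that bond was well on. The forecaster pictured C1-C4 as a partly formed bond. It pictured C8-O3 as a long contact that would be barely engaged. The forecaster concluded that the transition state would sit early, since one bond would be partly made and the other hardly at all. The forecaster argued that the barrier would come from forcing two pi systems into a four-membered ring and from the entropy lost on combining two molecules. It expected the chlorine to lower the empty orbital of partner B at C4 and to bring the barrier somewhat below that of the parent dimerization.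

Take the geometry first. The saddle point carries a single imaginary frequency of 336i cm-1. The optimised structure has a C1-C4 distance of 1.63 Å at the transition state, against a C1-C4 distance of 1.50 Å at the product end of the path. The blind forecast of 2.05 Å for C1-C4 at the transition state is 0.42 Å longer than the calculated value. The oxygen side of the structure has a C8-O3 distance of 2.42 Å, against a C8-O3 distance of 1.40 Å at the product end of the path. The blind forecast of 2.55 Å for C8-O3 at the transition state is 0.13 Å longer than the calculated value and counts as a hit.

Now the electrons. The bond orders are of Wiberg's kind, in the IAO basis and the charges are IAO charges, at B3LYP-D3(BJ)/def2-SVP. The two new contacts show a bond order of 0.74 for C1-C4 at the transition state and a bond order of 0.14 for C8-O3. The two drawn double bonds stand at a bond order of 1.20 for C1-C8 and a bond order of 1.45 for C4-O3. C1-C4 has covered 73% of the way to its product bond order, and C8-O3 has covered 14% of the way to its product bond order. The two forming bonds have made 44% of their change in bond order on average. The blind forecast that the transition state would be early does not hold: the saddle point is central.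

The motion through that point comes next. The path runs in one stage. Of the stretching of the two forming bonds in the imaginary mode, C8-O3 makes up 83%. Charge passes between the two molecules as well: partner A has given up 0.50 e of charge at the transition state, and partner B has taken up 0.50 e of charge at the transition state. Atom by atom, the path takes O3 from -0.24 e on O3 at the reactant end of the path to -0.54 e on O3 at the transition state.

The energies come last. What follows is free energy (low modes after Grimme, 1 M) at M06-2X/def2-TZVP on geometries from B3LYP-D3(BJ)/def2-SVP in the gas phase wherever nothing else is named, with each barrier counted from the separated molecules. For the whole step the calculation has a reaction energy in free energy (low modes after Grimme, 1 M) between the separate, relaxed molecules of the two sides at M06-2X/def2-TZVP//B3LYP-D3(BJ)/def2-SVP in the gas phase that comes to -17.1 kcal/mol. For the climb itself, on the geometries optimised at B3LYP-D3(BJ)/def2-SVP, the saddle point's and those of the minima on both sides, the barrier in free energy (low modes after Grimme, 1 M) above the separated molecules in the gas phase comes to 24.8 kcal/mol at B3LYP-D3(BJ)/def2-SVP, 23.3 kcal/mol at B3LYP-D3(BJ)/6-31G(d), 26.4 kcal/mol at M06-2X/6-311+G(d,p), 26.0 kcal/mol at ωB97X-D/def2-SVP and 26.9 kcal/mol at M06-2X/def2-TZVP. The blind forecast of 30.0 kcal/mol for the barrier in free energy (low modes after Grimme, 1 M) above the separated molecules at M06-2X/def2-TZVP//B3LYP-D3(BJ)/def2-SVP in the gas phase lies 3.1 kcal/mol over the calculated value.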